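Let us put the substrate and the phthalimide oxyl on the whiteboard as drawn: `O=C1C[C@H:7](c2noc3c2cccc3)C(=O)N1CC.c1c2C(=O)[N:4](C(c2ccc1)=O)[O:8]>>C(C)N1C([C:7](c2noc3c2cccc3)CC1=O)=O.O=C1[N:4](C(=O)c2ccccc21)[OH:8]`. On seeing these structures, the forecaster reasoned that the electrophilic oxygen radical would abstract the tertiary hydrogen H7 from C7. The forecaster saw the drawings, the changing bonds, the method and the questions, but no number. It pictured proton and electron moving together along a nearly linear axis through C7, H7 and O8. It expected the carbon radical to spread into the carbonyl and the benzisoxazole ring. The forecaster judged the carbon-hydrogen bond to be fairly weak on those grounds. The forecaster argued that two things would keep the barrier from being very small. It reasoned that an electrophilic oxyl and a C7 bearing withdrawing groups would form a polarity mismatch. It also reasoned that C7 would only begin to planarise at the saddle point, so the radical stabilisation would be partly developed there. The forecaster concluded with one figure for the barrier. It reasoned that an oxygen-hydrogen distance would be naturally shorter for a given bond order. It therefore expected H7-O8 to be the shorter of the two partial bonds.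

Now we turn to the calculation. As drawn, the step is a hydrogen atom transfer to the phthalimide N-oxyl radical. On our board, the substrate has a ring of five atoms with two carbonyl groups, and its nitrogen bears an ethyl group. H7 sits on C7 in the reactants and on O8 in the products, so C7-H7 breaks and H7-O8 forms. The structures and energies come from OrbMol v2 (a neural network potential). The potential was built to copy ωB97M-V with def2-TZVPD. Every electronic energy carries a correction from a small network trained on similar steps at the potential's target DFT level. Throughout, gas-phase electronic energy is meant, counted from the two partners' complex.

For the overall balance we write down an energy change of -4.5 kcal/mol, from one end of the path to the other, where the products remain together as one complex. For the climb itself we have a 24.4 kcal/mol barrier. The blind guess of 12.0 kcal/mol for the barrier turned out 12.4 kcal/mol too low. Just one starting conformer and arrangement of the partners was followed.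

Over on the carbon side, we write C7-H7 at 1.09 Å at the path's start. Beside it goes C7-H7 at 1.34 Å in the transition state. The guess of 1.28 Å for C7-H7 was 0.06 Å too short.

The neighbouring N4-O8 bond deserves a look too, and the computation shows N4-O8 measuring 1.25 Å at the path's reactant end, N4-O8 at 1.32 Å at the transition state and N4-O8 at 1.36 Å at the path's product end.

On the oxygen side, we note H7-O8 measuring 0.98 Å in the path's last minimum. Against that we set H7-O8 at 1.20 Å in the transition structure. The forecast of 1.25 Å for H7-O8 ended up 0.05 Å too long. Zero-point energy is missing from the electronic energies, while a hydrogen moves in this step. A hydrogen bond that is not drawn joins the former H7 to a carbonyl oxygen (two bonds from C7) at the end.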